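Bonds to make in `C1CC1[N+:5](=[CH2:3])[O-:9].N#CC[N:6]=[CH2:2]>>N#CC[N:6]1[O:9][N:5](C2CC2)[CH2:3][CH2:2]1`: C3-C2 and O9-N6. Nothing breaks outright as drawn: C3-N5 drops to a single bond, and C2-N6 drops to a single bond. So the methylene carbon C3 of the nitrone `[CH2:3]=[N+:5]([O-:9])C1CC1` ties to the imine carbon C2 of `[CH2:2]=[N:6]CC#N`, and the nitrone oxygen O9 ties to the imine nitrogen N6. In the nitrone, N5 carries the formal plus charge and O9 the formal minus; the product `N#CC[N:6]1[CH2:2][CH2:3][N:5](C2CC2)[O:9]1` carries neither. That product has a five-membered ring running N6, O9, N5, C3, C2, with the cyclopropyl group on N5 and the cyanomethyl group on N6.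

As drawn, from left to right, this step is a 1,3-dipolar cycloaddition of a nitrone to an imine. This way round is computed here as a rival to the other one; whether partners of these two kinds take it in an experiment is not said here.

The transition state in these notes is the endo one. Open questions: how high is the climb to it, which number deserves the name barrier, and how far does that number move with the kind of energy, the level and the medium? And where does the step end?

Convention for these notes: barriers are counted from the separated molecules; unless something else is named they are given in electronic energy, in the gas phase, at ωB97M-V/def2-TZVP//B3LYP-D3(BJ)/def2-SVP. The calculation gives a barrier of 23.2 kcal/mol in electronic energy above the separated molecules at ωB97M-V/def2-TZVP//B3LYP-D3(BJ)/def2-SVP in the gas phase.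

Now up the ladder of energy kinds, same saddle point throughout. Zero-point energy is the vibrational energy a molecule keeps even at absolute zero. With that term included, the saddle point stands at a barrier of 24.9 kcal/mol in electronic energy with zero-point energy above the separated molecules at ωB97M-V/def2-TZVP//B3LYP-D3(BJ)/def2-SVP in the gas phase. Next along the ladder comes a barrier of 24.2 kcal/mol in enthalpy above the separated molecules at ωB97M-V/def2-TZVP//B3LYP-D3(BJ)/def2-SVP in the gas phase. Going on to free energy, the ladder reaches a barrier of 37.7 kcal/mol in free energy (harmonic, 1 atm) above the separated molecules at ωB97M-V/def2-TZVP//B3LYP-D3(BJ)/def2-SVP in the gas phase. A separate treatment of the low modes brings a barrier of 38.3 kcal/mol in free energy (low modes after Grimme, 1 atm) above the separated molecules at ωB97M-V/def2-TZVP//B3LYP-D3(BJ)/def2-SVP in the gas phase. The standard state is the final switch here, and it brings a barrier of 35.8 kcal/mol in free energy (harmonic, 1 M) above the separated molecules at ωB97M-V/def2-TZVP//B3LYP-D3(BJ)/def2-SVP in the gas phase. Its partner with the low-mode treatment is a barrier of 36.4 kcal/mol in free energy (low modes after Grimme, 1 M) above the separated molecules at ωB97M-V/def2-TZVP//B3LYP-D3(BJ)/def2-SVP in the gas phase.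

Now the geometries stay put and the method changes. With the saddle point and the minima on both sides kept as optimised at B3LYP-D3(BJ)/def2-SVP, the barrier in electronic energy above the separated molecules in the gas phase comes to 16.0 kcal/mol at B3LYP-D3(BJ)/def2-SVP, 14.1 kcal/mol at PBE0-D3(BJ)/def2-SVP, 20.6 kcal/mol at ωB97X-D/6-311+G(d,p), 22.2 kcal/mol at ωB97X-D/def2-TZVP and 23.2 kcal/mol at ωB97M-V/def2-TZVP. Each of these can also be set against the level of the geometries themselves. For the first pair, going from B3LYP-D3(BJ)/def2-SVP to PBE0-D3(BJ)/def2-SVP//B3LYP-D3(BJ)/def2-SVP, in electronic energy in the gas phase, lowers the barrier, counted from the separated molecules, by 1.9 kcal/mol. For the next pair, going from B3LYP-D3(BJ)/def2-SVP to ωB97X-D/6-311+G(d,p)//B3LYP-D3(BJ)/def2-SVP, in electronic energy in the gas phase, raises the barrier, counted from the separated molecules, by 4.6 kcal/mol. One pair remains: going from B3LYP-D3(BJ)/def2-SVP to ωB97X-D/def2-TZVP//B3LYP-D3(BJ)/def2-SVP, in electronic energy in the gas phase, raises the barrier, counted from the separated molecules, by 6.2 kcal/mol.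

Last comes the medium, and here too the reference is the level of the geometries. Going from the gas phase to a conductor-like polarizable continuum model of acetonitrile at B3LYP-D3(BJ)/def2-SVP, in electronic energy, raises the barrier, counted from the separated molecules, by 1.6 kcal/mol. Then, going from the gas phase to the SMD (solvation model based on density) continuum model of acetonitrile at B3LYP-D3(BJ)/def2-SVP, in electronic energy, moves the barrier, counted from the separated molecules, by 0.1 kcal/mol, which counts as about the same. Turning to the second solvent, going from the gas phase to a conductor-like polarizable continuum model of toluene at B3LYP-D3(BJ)/def2-SVP, in electronic energy, moves the barrier, counted from the separated molecules, by 0.9 kcal/mol, which counts as about the same. In the remaining model, going from the gas phase to the SMD (solvation model based on density) continuum model of toluene at B3LYP-D3(BJ)/def2-SVP, in electronic energy, moves the barrier, counted from the separated molecules, by 0.0 kcal/mol, which counts as about the same.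

The step has a reaction energy in electronic energy between the minima at the two ends of the path at ωB97M-V/def2-TZVP//B3LYP-D3(BJ)/def2-SVP in the gas phase that comes to 5.6 kcal/mol. The path shows a reaction energy in electronic energy between the minima at the two ends of the path at B3LYP-D3(BJ)/def2-SVP in the gas phase that comes to 9.0 kcal/mol.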